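To get across `C[C:5]([O:4][CH2:2][C:6](C1CC1)=[CH2:1])=[S:3]>>C[C:5](=[O:4])[S:3][CH2:1][C:6](C1CC1)=[CH2:2]`, S3-C1 has to form, between the sulfur of the thiocarbonyl group and the terminal methylene carbon of the alkene, and O4-C2 has to break, between the ester oxygen and its methylene carbon. The starting molecule is a sulfur analogue of an acetate ester: C5 carries a methyl group, a double bond to S3 and a single bond to O4. O4 is attached to the methylene carbon C2, and C2 is joined to C6. C6 carries a cyclopropyl group and a double bond to C1. At the transition state, S3, C5, O4, C2, C6 and C1 make up a ring of six atoms. In the same step, C5-O4 rises to a double bond and S3-C5 drops to a single bond, and along the carbon chain C2-C6 rises to a double bond and C6-C1 drops to a single bond. The product is a thiol ester: its sulfur S3 now bears C1 as a saturated methylene carbon, and C2 is the new terminal alkene carbon.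

For this reaction's class there is a card (the numbers of one class's reactions, counted together), made from 34 reactions that we computed ourselves; as drawn, each is a [3,3] rearrangement of an O-allylic thiono compound to the S-allylic thiolo compound, drawn as one step; without exception they start from an O-allyl thionoacetate with a group on the middle carbon of the allyl part; for each the path counted is the one that passes through a chair-shaped saddle point. The setting: electronic energy, ωB97M-V/def2-TZVP//B3LYP-D3(BJ)/def2-SVP, the gas phase; a barrier is measured from the minimum at the reactant end of the path. Half of the card's barriers lie under 33.3 kcal/mol, half over it; the middle eight tenths reach from 32.5 kcal/mol to 35.9 kcal/mol. With each member left out in turn, the median of the others misses its barrier by 1.5 kcal/mol on the mean and comes within two kcal/mol for 76% of them. Left out in its turn, this reaction is given 33.2 kcal/mol. This reaction's own calculation finds a barrier of 33.4 kcal/mol. That lies inside the span of the card's middle eight tenths. The estimate stands 0.2 kcal/mol too low, which is smaller than the 1.5 kcal/mol that the card errs by on the mean. At the saddle point, eight of ten of the card's reactions show S3-C1 at 2.55 Å to 2.63 Å; estimate 2.59 Å, calculation 2.62 Å; eight of ten of the card's reactions show O4-C2 at 1.88 Å to 1.91 Å; estimate 1.89 Å, calculation 1.90 Å.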